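Notes for later, on what "the barrier" means for one saddle point. The step as drawn: `CN(C)C(=O)[C@:6]12[CH:7]=[CH:3][C@H:10]([CH:11]=[CH:5]1)[CH2:2][CH2:8]2>>CN(C)C(=O)[c:6]1[cH:7][cH:3][cH:10][cH:11][cH:5]1.[CH2:2]=[CH2:8]`. Bridgehead C6 carries the dimethylamide group through its carbonyl carbon and is also bonded to C7, C5 and C8. The other bridgehead, C10, carries a hydrogen and is bonded to C3, C11 and C2. C2 and C8 are plain methylene carbons, and they make up the saturated bridge between C10 and C6. C7 and C3 are joined by a drawn double bond, and so are C11 and C5.

Reading across the arrow, C6-C8 breaks, C10-C2 breaks, and C2-C8 rises to a double bond. C6-C7 and C6-C5 gain double-bond character, and C3-C10 and C10-C11 do too. The dimethylamide group stays on C6, now on the arene, and C2 and C8 leave as the alkene. As drawn, from left to right, this step is a retro-Diels-Alder loss of an alkene from a bicyclooctadiene to an arene.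

What is the height of this saddle point above the reactant? How far does that height move when the geometries stay and the level changes? And what does the step come to between its two ends?

Convention before any number: unless something else is named, an energy here is an electronic energy at ωB97M-V/def2-TZVP on geometries from B3LYP-D3(BJ)/def2-SVP in the gas phase, and a barrier is counted from the reactant at its lowest located minimum. For the saddle point of this step, the calculation arrives at a 36.0 kcal/mol barrier in electronic energy above the reactant at its lowest located minimum at ωB97M-V/def2-TZVP//B3LYP-D3(BJ)/def2-SVP in the gas phase. The same saddle point carries several correct numbers, and these notes follow one thing that varies: the level.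

Putting the levels side by side, on the geometries optimised at B3LYP-D3(BJ)/def2-SVP, the saddle point's and those of the minima on both sides, the barrier in electronic energy above the reactant at its lowest located minimum in the gas phase comes to 29.0 kcal/mol at B3LYP-D3(BJ)/def2-SVP, 33.6 kcal/mol at M06-2X/6-311+G(d,p), 33.2 kcal/mol at PBE0-D3(BJ)/def2-TZVP, 36.2 kcal/mol at ωB97X-D/6-311+G(d,p) and 36.0 kcal/mol at ωB97M-V/def2-TZVP.

Next I want each shift against the level that produced the geometries. In electronic energy in the gas phase, the change from B3LYP-D3(BJ)/def2-SVP to M06-2X/6-311+G(d,p)//B3LYP-D3(BJ)/def2-SVP raises the barrier, counted from the reactant at its lowest located minimum, by 4.6 kcal/mol. Then, in electronic energy in the gas phase, the change from B3LYP-D3(BJ)/def2-SVP to PBE0-D3(BJ)/def2-TZVP//B3LYP-D3(BJ)/def2-SVP raises the barrier, counted from the reactant at its lowest located minimum, by 4.2 kcal/mol. And in electronic energy in the gas phase, the change from B3LYP-D3(BJ)/def2-SVP to ωB97X-D/6-311+G(d,p)//B3LYP-D3(BJ)/def2-SVP raises the barrier, counted from the reactant at its lowest located minimum, by 7.1 kcal/mol.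

Now the two ends of the path, with the arene and the alkene on the right. The step has a reaction energy in electronic energy between the minima at the two ends of the path at B3LYP-D3(BJ)/def2-SVP in the gas phase that comes to -9.1 kcal/mol. The step shows a reaction energy in electronic energy between the minima at the two ends of the path at ωB97M-V/def2-TZVP//B3LYP-D3(BJ)/def2-SVP in the gas phase that comes to -2.9 kcal/mol.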